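A: Two bonds have to change outright in `Fc1cc(F)cc(/[CH:9]=[CH:5]/[O:3][CH2:1][CH:7]=[CH2:2])c1>>Fc1cc(F)cc([C@@H:9]([CH2:2][CH:7]=[CH2:1])[CH:5]=[O:3])c1`: C9-C2 forms and O3-C1 breaks.

B: Where do those atoms stand in the reactant?

A: C9 is the vinyl carbon that bears the difluorophenyl ring, and C2 is the terminal methylene of the allyl group. O3 is the ether oxygen, with C5 on one side and C1 on the other. Read along the chain, the atoms run C9, C5, O3, C1, C7, C2.

B: So C9-C2 joins the two ends of that chain, and O3-C1, the middle bond of the chain, is lost. What happens to the two double bonds?

A: Each moves one place along. C9-C5 drops to a single bond and C5-O3 rises to a double bond, which gives the aldehyde carbonyl. On the other side, C7-C2 drops to a single bond and C1-C7 rises to a double bond, which leaves a new terminal alkene with C1 as its methylene end.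

B: And the product as drawn?

A: C9 now holds four different groups: a hydrogen, the aryl ring, the aldehyde carbon C5 and the methylene C2 of the allyl chain. The ether is gone, and O3 ends up bound to C5 alone.

B: Does the aryl ring take part?

A: None of its bonds changes, and its two fluorines stay on the ring, each meta to the carbon joined to C9.

B: What shape do the reacting atoms take at the saddle point?

A: At the saddle point they form a ring of six atoms, a chair.

B: How high is that saddle point?

A: Each number in a solvent rests on single points at the gas-phase geometries, in electronic energy at B3LYP-D3(BJ)/def2-SVP, and is set against the gas phase; the barrier is counted from the minimum at the reactant end of the path; up to 0.5 kcal/mol counts as about the same. For this chair the calculation gives a barrier of 25.7 kcal/mol in the gas phase.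

B: With the conductor-like model, acetonitrile lowers the barrier by 0.7 kcal/mol; toluene lowers it by 0.4 kcal/mol: the second counts as about the same as in the gas phase.

A: With SMD, acetonitrile lowers the barrier by 0.3 kcal/mol; toluene lowers it by 0.1 kcal/mol: both count as about the same as in the gas phase.

B: The conductor-like model and SMD lie within 0.5 kcal/mol of each other in the barrier, for each solvent.

A: By charge is meant the IAO charge.

B: The labelled atoms are C9, C5, O3, C1, C7 and C2, the chain from the aryl-bearing carbon through the ether oxygen to the terminal methylene, and at them C9-C2 forms, O3-C1 breaks, C5-O3 and C1-C7 rise to double bonds, and C9-C5 and C7-C2 drop to single bonds.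

A: At the transition state the labelled atoms bear 0.16 e more charge, signs aside, than at the reactant end of the path.

B: Of every 100 steps computed alike whose labelled atoms bear over 0.10 e more charge, signs aside, at the transition state, acetonitrile in the conductor-like model lowers the barrier in 64, leaves it about the same in 21 and raises it in 15: this step is one of the 64 with the lower barrier; in SMD acetonitrile leaves this step's barrier about the same.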